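Two molecules, two ways to join them. Start with `C[N:3]=[N+:5]=[N-:8]` and `C[C:2]#[C:1]c1ccco1`. The azide has a methyl group on N3 and an open end at N8, with N5 between them. The alkyne has a triple bond between C1 and C2, with a methyl group on C2 and a furan ring on C1. Each end of the azide must bond to one carbon of the triple bond, and a new five-membered ring closes. Only the pairing differs.

On path 1, drawn as `C[N:3]=[N+:5]=[N-:8].C[C:2]#[C:1]c1ccco1>>C[n:3]1[n:5][n:8][c:1](-c2ccco2)[c:2]1C`, N3-C2 and N8-C1 form. The product is `C[c:2]1[c:1](-c2ccco2)[n:8][n:5][n:3]1C`, with the furan ring on the carbon bonded to N8 and the two methyl groups on neighbouring ring atoms. On path 2, drawn as `C[N:3]=[N+:5]=[N-:8].C[C:2]#[C:1]c1ccco1>>C[n:3]1[n:5][n:8][c:2](C)[c:1]1-c1ccco1`, N3-C1 and N8-C2 form. The product is `C[c:2]1[n:8][n:5][n:3](C)[c:1]1-c1ccco1`, with the furan ring on the carbon bonded to N3 and the methyl-bearing carbon bonded to N8.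

For anyone wanting one of these two rings, the questions are plain. What do the two new bonds look like at each transition state? How high is each barrier? Does the gap between the barriers point to one product?

Take path 1 up to its transition state, where the reacting atoms form a ring of five atoms. The optimised structure has 2.18 Å for N3-C2 and 2.23 Å for N8-C1 at the transition state of path 1. Path 2 passes through the same kind of ring, and here the calculation finds 2.23 Å for N3-C1 and 2.14 Å for N8-C2 at the transition state of path 2. To say how far these structures have come, a yardstick is needed: by bond order is meant the Wiberg bond order in the IAO basis, at B3LYP-D3(BJ)/def2-SVP. Where do they stand on the way from the starting molecules to the ring? The transition state is early in both paths.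

Now for the energy needed to reach those two structures. Unless something else is named, an energy here is an electronic energy at ωB97M-V/def2-TZVP on geometries from B3LYP-D3(BJ)/def2-SVP in the gas phase and a barrier is counted from the separated molecules. Set side by side, the barrier in electronic energy above the separated molecules at ωB97M-V/def2-TZVP//B3LYP-D3(BJ)/def2-SVP in the gas phase on path 1, 21.5 kcal/mol, and that on path 2, 20.5 kcal/mol, are about the same. Expressed as a gap, the barrier in electronic energy above the separated molecules at ωB97M-V/def2-TZVP//B3LYP-D3(BJ)/def2-SVP in the gas phase of path 2 and that of path 1 lie 0.9 kcal/mol apart, which counts as about the same. Back at the fork, path 2 and path 1 lie too close to name a winner.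

Next, the two new bonds on each path. Does one of them run in front of the other? On path 1, N8-C1 at the transition state of path 1, 2.23 Å, is longer than N3-C2, 2.18 Å. Judged by progress, at the transition state of path 1, N3-C2 and N8-C1 are about equally far along. On path 2, N3-C1 at the transition state of path 2, 2.23 Å, is longer than N8-C2, 2.14 Å. Judged the same way, N8-C2 and N3-C1 are about equally far along at the transition state of path 2. Placing the two structures next to each other, the two paths are about the same in the mean share of their change in bond order that the two forming bonds have made and the synchronicity, all at the transition state.

Then the two products. Path 1 comes to a reaction energy of -75.8 kcal/mol in electronic energy between the separate, relaxed molecules of the two sides at ωB97M-V/def2-TZVP//B3LYP-D3(BJ)/def2-SVP in the gas phase on path 1. Path 2 comes to a reaction energy of -74.8 kcal/mol in electronic energy between the separate, relaxed molecules of the two sides at ωB97M-V/def2-TZVP//B3LYP-D3(BJ)/def2-SVP in the gas phase on path 2.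

A second look at the two barriers ends the comparison: the barrier in electronic energy above the separated molecules at B3LYP-D3(BJ)/def2-SVP in the gas phase on path 1, 16.4 kcal/mol, is higher than that on path 2, 14.6 kcal/mol.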